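`[RhH2+:5]<-1<-2(<-[OH:1]C)(<-[CH2:4]=[CH:8]1c1[n:6]c3c(n1OCC=C)cccc3C)<-[P:2](C(C)C)(C(C)C)CC[P:7]2(C(C)C)C(C)C`

Dear colleague, the benzimidazole ring, its methyl group, the allyloxy arm on its nitrogen and the second hydride on Rh5 stay untouched on both sides of this step. Here it is, start to end: `[RhH2+:5]<-1<-2(<-[OH:1]C)(<-[CH2:4]=[CH:8]1c1[n:6]c3c(n1OCC=C)cccc3C)<-[P:2](C(C)C)(C(C)C)CC[P:7]2(C(C)C)C(C)C>>[RhH+:5]<-1(<-[OH:1]C)([C@H:8]([CH3:4])c2n(OCC=C)c3cccc(C)c3[n:6]2)<-[P:7](CC[P:2]1(C(C)C)C(C)C)(C(C)C)C(C)C`. The change drawn is an insertion of an alkene into one rhodium-hydrogen bond of a cationic dihydride. In the starting complex Rh5 bears bis(diisopropylphosphino)ethane and methanol, and the system holds one positive charge overall, and the counterion was left out. C4-H5 forms while Rh5-H5 and Rh5-C4 turn into an agostic contact. At the start the alkene is already lined up with the bond from Rh5 to H5. Both energies and geometries are those of a neural network potential, OrbMol v2.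

The forecaster, who had the drawing, the kind of step and a note on the starting form but no number, took the metal for an electron-poor cationic rhodium centre held by a strongly donating chelating diphosphine. The alkene seemed only weakly held, with little back-donation on offer, and a start that was not deeply stabilised pointed to a low barrier. The forecaster had the hydride moving to C4 while the metal slid onto C8, where the heteroaryl ring helped the new metal-carbon bond, and the spherical orbital of hydrogen promised a small intrinsic barrier, with a little added for the bulky groups to reorganise. Trading a weak alkene hold and a metal-hydrogen bond for strong carbon-hydrogen and metal-carbon bonds looked favourable. Yet the product was unsaturated and its secondary alkyl strained, with only partial help from an agostic contact or from N6, which limited the forecaster to moderate exothermicity. The saddle was pictured as early to middling, with H5 still largely on the metal and its bond stretched only a little.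

Now the calculation. OrbMol v2 imitates ωB97M-V/def2-TZVPD, and a small network trained at this level on similar steps corrected its electronic energies. Electronic energies include no zero-point energy, and a hydrogen moves in this step. The measure is gas-phase electronic energy, from the first minimum. The path crosses a saddle point 2.1 kcal/mol above the start. The barrier belongs to a single starting conformer. The forecast of 7.0 kcal/mol for the barrier was 4.9 kcal/mol too high. Counted from the start, the final form is 5.3 kcal/mol lower. That end form faces a return barrier of 7.4 kcal/mol. The forecast of -8.0 kcal/mol for the end minus the start was 2.7 kcal/mol too low. One barrier of the step, forward or back, is near the error of the method.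

On to the geometry. Rh5-H5 is 1.57 Å at the start, 1.62 Å at the saddle and 1.89 Å at the end. The forecast of 1.66 Å for Rh5-H5 at the transition state ended up 0.04 Å too long. Rh5-C4 is 2.22 Å at the start, 2.23 Å at the saddle point and 2.35 Å at the end. C8-C4 is 1.39 Å at the start, 1.42 Å at the transition state and 1.50 Å at the end. Rh5-C8 passes from 2.18 Å in the transition structure to 2.09 Å at the end. At the end C4-H5 reads 1.17 Å, and though it is not drawn, at the end H5 and C4 are still held by Rh5, an agostic contact. The saddle-point length of C4-H5 is left out, as the method fixes it less well. At the start the angle Rh5-H5-C4 is 74°, at the transition state about 85°, at the end 98°. The distance H1···N6 runs from 1.7 Å at the start to 1.7 Å in the transition structure and to 1.6 Å at the end. Rh5-P7 comes to 2.34 Å at the transition state, against 2.38 Å at the start and 2.23 Å at the end, and at the saddle point Rh5-P2 reads 2.31 Å; it is 2.28 Å at the start and 2.35 Å at the end. Forms with the ligands rearranged were not computed. Just this one step of the cycle was calculated.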